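I look at the groups first: `FC(F)(F)/[CH:1]=[CH:7]/[CH:5]=[CH2:6].FC(F)[CH:9]=[O:4]>>FC(F)[C@H:9]1[C@@H:1](C(F)(F)F)[CH:7]=[CH:5][CH2:6][O:4]1`. C1 carries the trifluoromethyl group. C9 is the aldehyde carbon, and it carries the difluoromethyl group. C6 is a bare methylene end. O4 is the carbonyl oxygen on C9. I count two new bonds: C1-C9 forms, and C6-O4 closes the ring. The product ring has six atoms. C9-O4 drops to a single bond. C1-C7 and C5-C6 drop to single bonds too. C7-C5 rises to a double bond. I commit to that connectivity.

The step drawn here, read from left to right, is a hetero-Diels-Alder reaction of a diene with a heterodienophile.

Now, how hard is it? From the structures alone, the forecaster reasoned that both partners were electron-poor. It reasoned that the pairing was electronically mismatched. It expected that mismatch to push the barrier up. The forecaster reasoned that the carbon-oxygen double bond given up was strong. It expected the trifluoromethyl and difluoromethyl groups to add little thermodynamic drive. It expected the step to run downhill.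

I fix my convention before any figure. Here, energies are given in electronic energy at ωB97M-V/def2-TZVP//B3LYP-D3(BJ)/def2-SVP in the gas phase and a barrier is counted from the separated molecules, unless something else is named. The transition state is endo, and its reacting atoms form a ring of six atoms. The calculation places this saddle point at a barrier of 21.6 kcal/mol above the separated molecules, in electronic energy at ωB97M-V/def2-TZVP//B3LYP-D3(BJ)/def2-SVP in the gas phase. The blind forecast of 27.0 kcal/mol for the barrier in electronic energy above the separated molecules at ωB97M-V/def2-TZVP//B3LYP-D3(BJ)/def2-SVP in the gas phase turned out 5.4 kcal/mol too high.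

I move on to the kind of energy. Zero-point energy is the vibrational energy that a molecule keeps even at absolute zero. Adding it, I reach a barrier of 23.8 kcal/mol above the separated molecules, in electronic energy with zero-point energy at ωB97M-V/def2-TZVP//B3LYP-D3(BJ)/def2-SVP in the gas phase. Enthalpy comes next, with a barrier of 22.6 kcal/mol above the separated molecules, in enthalpy at ωB97M-V/def2-TZVP//B3LYP-D3(BJ)/def2-SVP in the gas phase. Free energy then gives a barrier of 38.2 kcal/mol above the separated molecules, in free energy (harmonic, 1 atm) at ωB97M-V/def2-TZVP//B3LYP-D3(BJ)/def2-SVP in the gas phase. I treat the low modes another way and get a barrier of 38.4 kcal/mol above the separated molecules, in free energy (low modes after Grimme, 1 atm) at ωB97M-V/def2-TZVP//B3LYP-D3(BJ)/def2-SVP in the gas phase. The standard state is the last switch. On the harmonic treatment I have a barrier of 36.3 kcal/mol above the separated molecules, in free energy (harmonic, 1 M) at ωB97M-V/def2-TZVP//B3LYP-D3(BJ)/def2-SVP in the gas phase. With the treated low modes I have a barrier of 36.5 kcal/mol above the separated molecules, in free energy (low modes after Grimme, 1 M) at ωB97M-V/def2-TZVP//B3LYP-D3(BJ)/def2-SVP in the gas phase.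

I hold the geometries fixed and change the level. The barrier in electronic energy above the separated molecules in the gas phase, always with the saddle point and the minima on both sides as optimised at B3LYP-D3(BJ)/def2-SVP, comes to 13.9 kcal/mol at B3LYP-D3(BJ)/def2-SVP, 21.1 kcal/mol at B3LYP-D3(BJ)/def2-TZVP, 15.2 kcal/mol at M06-2X/6-31G(d) and 21.6 kcal/mol at ωB97M-V/def2-TZVP. Set against B3LYP-D3(BJ)/def2-SVP, B3LYP-D3(BJ)/def2-TZVP//B3LYP-D3(BJ)/def2-SVP raises the barrier, counted from the separated molecules, by 7.2 kcal/mol; both barriers are in electronic energy in the gas phase. Set against B3LYP-D3(BJ)/def2-SVP, M06-2X/6-31G(d)//B3LYP-D3(BJ)/def2-SVP raises the barrier, counted from the separated molecules, by 1.3 kcal/mol; both barriers are in electronic energy in the gas phase.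

Solvent is the last thing I try. The barrier, counted from the separated molecules, moves by 0.2 kcal/mol on the way from the gas phase into a conductor-like polarizable continuum model of acetonitrile, at B3LYP-D3(BJ)/def2-SVP, in electronic energy: the two values count as about the same. The barrier, counted from the separated molecules, moves by 0.3 kcal/mol on the way from the gas phase into the SMD (solvation model based on density) continuum model of acetonitrile, at B3LYP-D3(BJ)/def2-SVP, in electronic energy: the two values count as about the same. I turn to the second pair. The barrier, counted from the separated molecules, moves by 0.1 kcal/mol on the way from the gas phase into a conductor-like polarizable continuum model of toluene, at B3LYP-D3(BJ)/def2-SVP, in electronic energy: the two values count as about the same. The barrier, counted from the separated molecules, moves by 0.2 kcal/mol on the way from the gas phase into the SMD (solvation model based on density) continuum model of toluene, at B3LYP-D3(BJ)/def2-SVP, in electronic energy: the two values count as about the same.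

Where does the step lead? It has a reaction energy that comes to -31.9 kcal/mol between the separate, relaxed molecules of the two sides, in electronic energy at ωB97M-V/def2-TZVP//B3LYP-D3(BJ)/def2-SVP in the gas phase. As for that quantity, the blind forecast of -15.0 kcal/mol for the reaction energy in electronic energy between the separate, relaxed molecules of the two sides at ωB97M-V/def2-TZVP//B3LYP-D3(BJ)/def2-SVP in the gas phase turned out 16.9 kcal/mol too high. The step also has a reaction energy that comes to -27.9 kcal/mol between the minima at the two ends of the path, in electronic energy at ωB97M-V/def2-TZVP//B3LYP-D3(BJ)/def2-SVP in the gas phase. My last figure is a reaction energy that comes to -26.4 kcal/mol between the minima at the two ends of the path, in electronic energy at B3LYP-D3(BJ)/def2-SVP in the gas phase.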